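Two bonds have to be made in `O=[C:5]=[C:4](F)F.FC(F)(F)C[C:7]#[CH:3]>>O=[C:5]1[C:4](F)(F)[C:7](CC(F)(F)F)=[CH:3]1`: C4-C7 and C5-C3. None breaks outright, but look at the two bonds that stay. C4-C5 drops to a single bond, and C3-C7 goes from triple to double as drawn. As drawn, from left to right, this step is a [2+2] cycloaddition of a ketene with an alkyne to a cyclobutenone.

Read the partners with me. In the ketene, C5 carries the oxygen and C4 carries the two fluorines. In the alkyne, C3 carries its hydrogen, and C7 carries the methylene link to the trifluoromethyl group. The product holds a four-membered ring.

So how high is the barrier? And what do you mean by "the barrier", when one saddle point can be quoted in several ways?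

We need a convention: the level is ωB97M-V/def2-TZVP//B3LYP-D3(BJ)/def2-SVP in the gas phase, the energies are given in electronic energy and a barrier is counted from the separated molecules, unless something else is named. On that footing the calculation gives the step a barrier of 10.3 kcal/mol above the separated molecules, in electronic energy at ωB97M-V/def2-TZVP//B3LYP-D3(BJ)/def2-SVP in the gas phase.

Now walk through the kinds of energy. With the zero-point energy included, you read a barrier of 10.6 kcal/mol above the separated molecules, in electronic energy with zero-point energy at ωB97M-V/def2-TZVP//B3LYP-D3(BJ)/def2-SVP in the gas phase. Next comes enthalpy, and there you find a barrier of 10.3 kcal/mol above the separated molecules, in enthalpy at ωB97M-V/def2-TZVP//B3LYP-D3(BJ)/def2-SVP in the gas phase. The enthalpy of activation is the heat content of the saddle point minus that of the separated molecules.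

What about free energy? The step then has a barrier of 22.2 kcal/mol above the separated molecules, in free energy (harmonic, 1 atm) at ωB97M-V/def2-TZVP//B3LYP-D3(BJ)/def2-SVP in the gas phase. And with another treatment of the low modes? You get a barrier of 23.4 kcal/mol above the separated molecules, in free energy (low modes after Grimme, 1 atm) at ωB97M-V/def2-TZVP//B3LYP-D3(BJ)/def2-SVP in the gas phase. Does the standard state matter? Change it, and the harmonic treatment gives a barrier of 20.3 kcal/mol above the separated molecules, in free energy (harmonic, 1 M) at ωB97M-V/def2-TZVP//B3LYP-D3(BJ)/def2-SVP in the gas phase. The low-mode treatment at that same standard state gives a barrier of 21.6 kcal/mol above the separated molecules, in free energy (low modes after Grimme, 1 M) at ωB97M-V/def2-TZVP//B3LYP-D3(BJ)/def2-SVP in the gas phase.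

Now keep the geometries and change the level. What does each one give? The barrier in electronic energy above the separated molecules in the gas phase, always with the saddle point and the minima on both sides as optimised at B3LYP-D3(BJ)/def2-SVP, comes to 4.2 kcal/mol at B3LYP-D3(BJ)/def2-SVP, 10.2 kcal/mol at M06-2X/def2-TZVP, 8.3 kcal/mol at ωB97X-D/def2-SVP and 10.3 kcal/mol at ωB97M-V/def2-TZVP.

How does each compare with the level that made the geometries? Set against B3LYP-D3(BJ)/def2-SVP, ωB97X-D/def2-SVP//B3LYP-D3(BJ)/def2-SVP raises the barrier, counted from the separated molecules, by 4.1 kcal/mol; both barriers are in electronic energy in the gas phase. For the remaining comparison, set against B3LYP-D3(BJ)/def2-SVP, M06-2X/def2-TZVP//B3LYP-D3(BJ)/def2-SVP raises the barrier, counted from the separated molecules, by 6.0 kcal/mol; both barriers are in electronic energy in the gas phase.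

Where does the step lead?

The step shows a -68.2 kcal/mol reaction energy between the minima at the two ends of the path, in electronic energy at B3LYP-D3(BJ)/def2-SVP in the gas phase. The step has a -70.0 kcal/mol reaction energy between the minima at the two ends of the path, in electronic energy at ωB97M-V/def2-TZVP//B3LYP-D3(BJ)/def2-SVP in the gas phase.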